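Which groups sit on the reacting atoms can be read off the drawn reaction, `O=[S@:5](c1ccc(Cl)cc1)[O:3][CH2:1][CH:9]=[CH2:6]>>O=[S@@:5](c1ccc(Cl)cc1)([CH2:6][CH:9]=[CH2:1])=[O:3]`. As drawn, from left to right, this step is a [2,3] rearrangement of an allyl sulfinate to an allyl sulfone. On the left stands the sulfinate ester. Its sulfur S5 carries a para-chlorophenyl ring, one doubly bonded oxygen and the singly bonded O3, three neighbours in all. O3 carries the allyl group at the methylene carbon C1. C1 is bonded to the methine carbon C9, and C9 is doubly bonded to the terminal methylene carbon C6. Hydrogens are the only other atoms on C1, C9 and C6. On the right stands the sulfone, in which S5 has four neighbours: the para-chlorophenyl ring, two doubly bonded oxygens, one of them O3, and the allyl group, attached at C6. In this allyl group C6 is the methylene carbon singly bonded to C9, and C1 is the terminal methylene carbon. The new bond on the product side is C6-S5, between sulfur and carbon. C1-O3 is gone. O3-S5 rises to a double bond. C9-C1 rises to a double bond. C6-C9 drops to a single bond. The energies are electronic, in the gas phase; the two levels differ in how the energy is computed, not in the structures: the geometries are those of B3LYP-D3(BJ)/def2-SVP; each reaction energy is taken between the reactant and the product, each at its lowest located minimum. This step's reaction energy reads -9.7 kcal/mol at M06-2X/def2-TZVP and -11.8 kcal/mol at ωB97M-V/def2-TZVP; the shift is -2.1 kcal/mol. Within the class, over 97 counted steps, the median shift is -2.1 kcal/mol and eight of ten fall between -2.4 kcal/mol and -1.8 kcal/mol; this step, one of those counted, lies inside that span. For a further step of this class, take 2.1 kcal/mol off its reaction energy at M06-2X/def2-TZVP to estimate the one at ωB97M-V/def2-TZVP, with a margin of 0.3 kcal/mol, that span's farthest reach from its median; the margin is on the shift between the two levels alone, not on how accurate either level is. On this step -9.7 kcal/mol less 2.1 kcal/mol gives -11.8 kcal/mol, which is the value computed at ωB97M-V/def2-TZVP to the tenth.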